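Five atoms make up the ring in which the bonds change in `C/[N+:6]([CH2-:9])=[CH:8]/C.C[C:1]#[C:3]CO>>C[N:6]1[CH2:9][C:3](CO)=[C:1](C)[C@H:8]1C`: C8, N6 and C9 of the nitrogen partner, and C1 and C3 of the alkyne. The nitrogen partner is an open-chain species with a formal positive charge on N6, which carries a methyl group and a double bond to C8. N6 is also joined to C9, a methylene end with a formal negative charge. C8 bears one hydrogen and a methyl group. The alkyne is an uncharged alcohol whose triple bond joins C1 and C3; C1 bears a methyl group and C3 a hydroxymethyl group. The two ends of the nitrogen partner add across this triple bond: in the same step, a new bond C8-C1 forms at one alkyne carbon and a new bond C9-C3 forms at the other. C8-N6 drops to a single bond, and C1-C3 drops to a double bond. The product is an uncharged ring of five atoms. In it, N6 has lost its formal charge, C9 has lost its formal charge, and C8 is a stereocentre.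

A card (the numbers of one class's reactions, counted together) of this reaction's class rests on 33 reactions that we have computed ourselves; each is, as drawn, a 1,3-dipolar cycloaddition of an azomethine ylide to an alkyne; all of them pair an azomethine ylide with ethyne or a disubstituted alkyne; for each the path counted is the one that takes the dipole in the form with the group on its substituted carbon end trans to its N-methyl group. Electronic energies throughout, at ωB97M-V/def2-TZVP//B3LYP-D3(BJ)/def2-SVP in the gas phase; barriers are measured from the separated molecules. The card's barriers have a median of 1.2 kcal/mol; eight of ten lie between -4.0 kcal/mol and 3.3 kcal/mol; a minus sign means a saddle point that lies below the separated molecules. For a member left out, the estimate by the others' median lies 2.0 kcal/mol from its calculated barrier on the mean; it comes within two kcal/mol for 58% of the members. The other members' median gives this reaction 1.1 kcal/mol. The calculation on this reaction itself puts the barrier at 2.0 kcal/mol. The range of eight in ten of the card's barriers has this one inside it. At 0.9 kcal/mol too low, the estimate's miss is smaller than the card's mean error of 2.0 kcal/mol. Of the two forming bonds the card counts, in each reaction, the shorter and the longer; at the saddle point, the shorter forming bond (C8-C1 here) measures 2.28 Å to 2.46 Å in eight of ten of the card's reactions, 2.37 Å by the card's estimate and 2.46 Å in the calculation; the longer forming bond (C9-C3 here) measures 2.49 Å to 2.73 Å in eight of ten of the card's reactions, 2.56 Å by the card's estimate and 2.48 Å in the calculation.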